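What has to happen in `C[C:6]#[N+:5][N-:9]/[CH:10]=[C:2](/F)[CH3:1]>>C/[CH:6]=[N:5]/[N:9]=[CH:10]\[C:2](F)=[CH2:1]`, and what does it cost?

Start with the bonds: H1-C6 has to form, and H1-C1 has to break. The step drawn here, read from left to right, is a [1,6] shift of hydrogen from a methyl group, cis to the dipole on the far carbon of the vinyl group, to the nitrile carbon of an N-vinyl nitrile imine, giving an azine. This shift is one of two rival steps of this nitrile imine, and this calculation does not show it to beat the other, ring closure to a 4H-pyrazole.

Now read the drawing outward from those atoms. C1 is a methyl carbon on C2, and C2 also bears the fluorine. C2 is double-bonded to C10, C10 is joined to N9, N9 to N5, and N5 is triple-bonded to C6, which carries the other methyl group. N5 holds the formal plus charge and N9 the formal minus. H1 leaves one end of this chain and arrives at the other, so the bonds in between have to be redrawn: C1-C2 rises to a double bond, C10-N9 rises to a double bond, and C2-C10 drops to a single bond. N5-C6 is drawn triple on the left and double on the right.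

That leaves some open questions. What do the two bonds to H1 look like at the saddle point? How far has each come? What has happened to the chain between them? What charge does the moving hydrogen carry?

Take the geometry. The saddle point has a single imaginary frequency of 1349i cm-1, and its structure has H1-C6 at 1.38 Å and H1-C1 at 1.36 Å at the transition state. As a scale, the path has H1-C1 measuring 1.10 Å at the reactant end of the path and H1-C6 measuring 1.10 Å at the product end of the path.

To judge progress we need a definition: bond orders are Wiberg bond orders in the IAO basis and charges are IAO charges, at B3LYP-D3(BJ)/def2-SVP. H1-C6 has made 47% of its change in bond order at the transition state, and H1-C1 has made 49% of its change in bond order. At the transition state, H1-C1 and H1-C6 are about equally far along. The transition state is central, and along the path the bonds change in one stage.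

Along the carbon part of the chain, the saddle point carries a C1-C2 bond order of 1.28 at the transition state, a C2-C10 bond order of 1.47 and a C10-N9 bond order of 1.31. At the nitrogen end, the structure has an N5-N9 bond order of 1.40 and an N5-C6 bond order of 1.95.

As for the moving atom, H1 carries 0.14 e on H1 at the reactant end of the path, then 0.13 e on H1 at the transition state.

So what does the step cost? For the energies, the level is ωB97M-V/def2-TZVP//B3LYP-D3(BJ)/def2-SVP in the gas phase, the energies are given in free energy (harmonic, 1 atm) and a barrier is counted from the minimum at the reactant end of the path, unless something else is named. The climb to the saddle point comes out as a 21.9 kcal/mol barrier at ωB97M-V/def2-TZVP//B3LYP-D3(BJ)/def2-SVP in the gas phase, in free energy (harmonic, 1 atm), above the minimum at the reactant end of the path.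

And where does the step end? The azine lies at the close of the path, with a reaction energy of -27.4 kcal/mol at ωB97M-V/def2-TZVP//B3LYP-D3(BJ)/def2-SVP in the gas phase, in free energy (harmonic, 1 atm), between the minima at the two ends of the path.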